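Two bonds have to be made and none has to be broken outright in `O=C(c1ccc([C:2]#[N+:5][S-:1])cc1)C(F)(F)F.Br[C:4]#[CH:6]>>O=C(c1ccc(-[c:2]2[n:5][s:1][cH:6][c:4]2Br)cc1)C(F)(F)F`: C2-C4 forms between the carbon of the dipole and the bromine-bearing carbon of the alkyne, and S1-C6 forms between the sulfur end of the dipole and the terminal carbon of the alkyne. The first reactant is a nitrile sulfide, in which C2 is triply bonded to N5, N5 carries a formal positive charge, and S1, bonded to N5, carries a formal negative charge. The aryl group on C2 is a benzene ring with a trifluoroacetyl group in the para position. The second reactant is bromoacetylene, in which C4 and C6 share a triple bond, C4 carries the bromine atom and C6 carries a hydrogen atom. C2-N5 and C4-C6 are each triple in the reactants, and in the product both are bonds of the new ring. The product is an isothiazole, with a new five-membered ring. In it N5 and S1 carry no formal charge, the aryl group and the bromine stand on the neighbouring carbons C2 and C4, and the hydrogen stands on C6.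

For this reaction's class there is a card (a summary in numbers, counted over reactions of one class), made from 37 reactions that we computed ourselves; as drawn, each is a 1,3-dipolar cycloaddition of a nitrile sulfide to an alkyne; these reactions all pair a nitrile sulfide with a terminal alkyne; for each the path counted is the one that bonds the substituted carbon of the alkyne to the carbon end of the dipole. A barrier counts from the separated molecules; all energies are electronic, at ωB97M-V/def2-TZVP//B3LYP-D3(BJ)/def2-SVP in the gas phase. With 11.8 kcal/mol as their median, eight of ten of the card's barriers fall between 10.7 kcal/mol and 12.5 kcal/mol. Estimating each member by the median of all the others gives a mean absolute error of 0.6 kcal/mol, and 100% of the members come out within two kcal/mol. The estimate for this reaction is 11.8 kcal/mol: the median of the members beside it. 10.8 kcal/mol is the barrier from this reaction's own calculation. That lies at the lower edge of the span of the card's middle eight tenths, within 0.1 kcal/mol of that end. The estimate came out 1.0 kcal/mol too high, a miss larger than the card's mean error of 0.6 kcal/mol. At the saddle point, C2-C4 measures 2.38 Å to 2.40 Å in eight of ten of the card's reactions, 2.38 Å by the card's estimate and 2.39 Å in the calculation; S1-C6 measures 2.66 Å to 2.68 Å in eight of ten of the card's reactions, 2.67 Å by the card's estimate and 2.67 Å in the calculation.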